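Question: how high is the barrier for ring closure of `N=[C:1]=[N:2][N:7]=[C:4]=N` to `[H]/N=c1\nn\c1=N/[H]`, and what do the other levels give on the same set of optimised structures?

One bond has to be made: C4-C1 forms. No bond is broken. In the labelled reactant `N=[C:1]=[N:2][N:7]=[C:4]=N` the atoms C1 and C4 are the central carbons of two cumulated units, each carrying a terminal imino nitrogen on the outside, and the two units are joined through the nitrogen pair N2 and N7. C1 is bonded to N2, N2 to N7, and N7 to C4, so joining C4 to C1 closes the chain C1, N2, N7, C4 into a cycle. The product `[H]/N=[c:1]1/[c:4](=N/[H])[n:7][n:2]1` holds these atoms in its ring, with the two imino groups left outside on the carbons. At the saddle point the reacting atoms form a ring of four atoms. The whole step is `N=[C:1]=[N:2][N:7]=[C:4]=N>>[H]/N=[c:1]1/[c:4](=N/[H])[n:7][n:2]1`. The saddle point and the minima on both sides of it were optimised at B3LYP-D3(BJ)/def2-SVP; every other level is a single point on those structures.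

What does it cost to bring C1 and C4 within bonding distance, and how does the number read at each level? A word on conventions is needed here: barriers are counted from the minimum at the reactant end of the path; unless something else is named they are given in electronic energy, in the gas phase, at B3LYP-D3(BJ)/def2-SVP. For the ring closure, on the geometries optimised at B3LYP-D3(BJ)/def2-SVP, the saddle point's and those of the minima on both sides, the barrier in electronic energy above the minimum at the reactant end of the path in the gas phase comes to 55.5 kcal/mol at B3LYP-D3(BJ)/def2-SVP, 55.9 kcal/mol at M06-2X/def2-TZVP and 52.0 kcal/mol at ωB97M-V/def2-TZVP.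

How does the product minimum stand against the reactant minimum? At the level of the geometry the calculation finds an 18.0 kcal/mol reaction energy in electronic energy between the minima at the two ends of the path at B3LYP-D3(BJ)/def2-SVP in the gas phase. The next level yields a 14.6 kcal/mol reaction energy in electronic energy between the minima at the two ends of the path at M06-2X/def2-TZVP//B3LYP-D3(BJ)/def2-SVP in the gas phase. The third level returns a 9.3 kcal/mol reaction energy in electronic energy between the minima at the two ends of the path at ωB97M-V/def2-TZVP//B3LYP-D3(BJ)/def2-SVP in the gas phase.

Which way does each of the other levels move the barrier, and by how much? Taking the levels in the same order, set against B3LYP-D3(BJ)/def2-SVP, M06-2X/def2-TZVP//B3LYP-D3(BJ)/def2-SVP moves the barrier, counted from the minimum at the reactant end of the path, by 0.5 kcal/mol, which counts as about the same, both in electronic energy in the gas phase. Set against B3LYP-D3(BJ)/def2-SVP, ωB97M-V/def2-TZVP//B3LYP-D3(BJ)/def2-SVP lowers the barrier, counted from the minimum at the reactant end of the path, by 3.4 kcal/mol, both in electronic energy in the gas phase.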